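Which bonds have to be made here, and which have to go? You read that off the reaction as drawn: `C/[CH:9]=[CH:1]/[CH:5]=[CH2:6].N#C[C:8]#[C:7]C#N>>C[C@H:9]1[CH:1]=[CH:5][CH2:6][C:8](C#N)=[C:7]1C#N`.

As drawn, from left to right, this step is a Diels-Alder reaction with an alkyne as the dienophile.

On the left you have two molecules. One is pentadiene, whose diene unit is a chain of four carbons, C9, C1, C5 and C6, with double bonds at C1-C9 and C6-C5. The other is dicyanoacetylene, whose triple bond joins C8 and C7. On the right you have one molecule, built on a six-membered ring of C9, C1, C5, C6, C8 and C7.

What is new on the right? Two bonds form: C6-C8 forms, and C9-C7 forms. And what is gone? No pair of labelled atoms loses its bond altogether; the other changes are changes of bond order. C6-C5 drops to a single bond, and C1-C9 drops to a single bond. C5-C1 rises to a double bond. C8-C7, a triple bond on the left, is a double bond on the right.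

What sits at the atoms that take up the new bonds? C9 carries a methyl group and one hydrogen, and C6 is a methylene end. C7 and C8 each carry a cyano group. On the right, C9 is a stereocentre, and the drawing gives you one configuration there.

Everything here is at B3LYP-D3(BJ)/def2-SVP in the gas phase, the geometries and harmonic frequencies too; each reaction energy is the difference between the separate, relaxed molecules of the two sides: what the product side has, less what the reactant side has; the class is one in which two molecules become one; 298.15 K, every species an ideal gas at 1 atm.

This step's reaction energy: -65.2 kcal/mol in electronic energy, -48.7 kcal/mol in free energy; the correction is +16.5 kcal/mol.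

Two molecules end as one, so free motion has turned into vibration: the entropy term alone comes to +13.3 kcal/mol; beside the entropy term stands +3.2 kcal/mol of zero-point energy and thermal enthalpy.

Over all 22,021 computed steps in which two molecules become one, whatever their class, none larger than 28 non-hydrogen atoms, the correction has a median of +18.1 kcal/mol, and four in five lie between +16.1 kcal/mol and +19.7 kcal/mol; without a class to go by, the estimate is the electronic reaction energy plus 18.1 kcal/mol, give or take 2.0 kcal/mol. That count is mostly of cycloadditions, though, and a whole class of any kind can lie outside its margin, often at about 15 kcal/mol.

Set apart as this class, 121 counted steps show a median correction of +16.6 kcal/mol, with +15.6 kcal/mol to +19.0 kcal/mol for four in five; the step told here stands inside that range.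

For a further step of the class: add 16.6 kcal/mol to its electronic reaction energy to obtain the one in free energy; margin 2.4 kcal/mol (how far that range reaches from its median); the two margins come from how far the corrections scatter; the error of the level itself is in neither.

For this step the count of molecules alone leads to -47.1 kcal/mol, the calculation to -48.7 kcal/mol: a gap of 1.6 kcal/mol, inside the count's margin of 2.0 kcal/mol.

With the class's median instead, -65.2 kcal/mol plus 16.6 kcal/mol makes -48.6 kcal/mol, 0.1 kcal/mol away from the computed -48.7 kcal/mol, inside the class's margin of 2.4 kcal/mol; the nearer estimate is the class's.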